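B: At nitrogen, which changes first, the bond it loses or the bond it gains?

A: Start from the step as drawn: `COC(OC)[C:3]1([C:2](=[O:6])[N-:4][Cl:5])CCC1>>COC(OC)[C:3]1([N:4]=[C:2]=[O:6])CCC1.[Cl-:5]`. The step drawn here, read from left to right, is a Hofmann rearrangement of an N-haloamide anion to an isocyanate and a halide ion.

B: What sits on the reacting atoms?

A: The anion holds a four-membered carbon ring. C3 is a ring atom. It bears the carbonyl carbon C2 and a carbon with two methoxy groups. N4 carries the formal negative charge and is bonded to C2 and Cl5.

B: Which bonds have to change?

A: C3-N4 forms, while C3-C2 and N4-Cl5 break. C2-N4 gains double-bond character.

B: Is there an intermediate on the way?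

A: The path has a single stage.

B: What does the saddle point look like?

A: The optimised structure has lengths of 2.12 Å for C3-N4 and 1.76 Å for C3-C2 and 2.41 Å for N4-Cl5 at the transition state. For comparison, the path starts with C3-C2 measuring 1.55 Å at the reactant end of the path and N4-Cl5 measuring 1.81 Å.

B: How far has each bond come?

A: By bond order is meant the Wiberg bond order in the IAO basis, by charge the IAO charge. N4-Cl5 has made 64% of its change in bond order at the transition state, while C3-C2 has made 40% of its change in bond order. Then, C3-N4 has made 24% of its change in bond order.

B: So, at nitrogen?

A: Along the path C3-N4 lags behind N4-Cl5.

B: Where does the electron density go as the chlorine leaves?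

A: Cl5 carries -0.14 e on Cl5 at the reactant end of the path and -0.71 e on Cl5 at the transition state. N4 carries -0.55 e on N4 at the reactant end of the path and -0.34 e on N4 at the transition state.

B: Where between the two ends does the structure lie?

A: The saddle point is central, and on average the three forming and breaking bonds stand at 43% of their change in bond order at the transition state.

B: How high is the climb?

A: Here the level is B3LYP-D3(BJ)/ma-def2-SVP (with p functions on hydrogen) in a conductor-like polarizable continuum model of water, energies are told in electronic energy with zero-point energy and a barrier is measured from the reactant at its lowest located minimum, save where something else is named; the geometries were optimised in that medium too. The calculation gives a barrier that comes to 14.2 kcal/mol above the reactant at its lowest located minimum, in electronic energy with zero-point energy at B3LYP-D3(BJ)/ma-def2-SVP (with p functions on hydrogen) in a conductor-like polarizable continuum model of water.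

B: And where does the step end?

A: It ends at a reaction energy that comes to -47.6 kcal/mol between the separate, relaxed molecules of the two sides, in electronic energy with zero-point energy at B3LYP-D3(BJ)/ma-def2-SVP (with p functions on hydrogen) in a conductor-like polarizable continuum model of water. For steps of this kind the more reliable ωB97M-V/def2-TZVP puts the barrier about 7 kcal/mol higher than B3LYP-D3(BJ)/ma-def2-SVP does. On the same geometries ωB97M-V/def2-TZVP puts this step's reaction energy about 8 kcal/mol higher than B3LYP-D3(BJ)/ma-def2-SVP does, which would make it about -40 kcal/mol with zero-point energy.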